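`CC(=O)[C@@H:3]1[O:8][CH:1]=[C:5]1C`

What does this step do to the ring, bond by bond?

On the drawing, an acetyl group and one hydrogen sit on C3, a methyl group sits on C5, and one hydrogen sits on C1: `CC(=O)[C@@H:3]1[O:8][CH:1]=[C:5]1C>>CC(=O)/[CH:3]=[C:5](\C)[CH:1]=[O:8]`. As drawn, from left to right, this step is a four-electron ring opening of a 2H-oxete.

The reactant is a four-membered ring with one oxygen in it. Round that ring, C3 is bonded to O8, O8 to C1, C1 doubly to C5, and C5 back to C3. C3 is a stereocentre in the reactant. The product is an open chain with two carbonyl groups: an aldehyde made of C1 and O8, and the ketone of the acetyl group on C3. The O8-C3 bond breaks, and the product has no new link between atoms that were apart in the reactant. O8-C1 rises to a double bond, C5-C3 rises to a double bond, and C1-C5 drops to a single bond.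

Only the level of the energy changes: the geometries are those of B3LYP-D3(BJ)/def2-SVP; reaction energies are differences between the reactant and the product, each at its lowest located minimum; electronic energies in the gas phase are used throughout. The reaction energy of this step is -29.7 kcal/mol at B3LYP-D3(BJ)/def2-SVP, -25.0 kcal/mol at ωB97M-V/def2-TZVP, a shift of +4.7 kcal/mol. Within the class, over 319 counted steps, the shift has a median of +4.3 kcal/mol, eight of ten from +2.6 kcal/mol to +5.8 kcal/mol; this step is among those counted and lies inside that span. Given a further step of the class, the class's rule gives its reaction energy at ωB97M-V/def2-TZVP as the one at B3LYP-D3(BJ)/def2-SVP plus 4.3 kcal/mol, usually to within 1.7 kcal/mol, as far as that span reaches from the median; that margin is on the change of level alone. This step by the rule: -29.7 kcal/mol plus 4.3 kcal/mol comes to -25.4 kcal/mol; the value computed at ωB97M-V/def2-TZVP is -25.0 kcal/mol, 0.4 kcal/mol away, inside the margin.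

How often such an estimate holds was counted on some computed cases of the class; for further cases it may hold less often.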